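In `CC(=O)OC[C:2]1=[CH:1][O:7][C:8]1(C)C>>CC(=O)OC[C:2]([CH:1]=[O:7])=[C:8](C)C`, the one bond that has to be broken is O7-C8, and no bond has to be made between atoms that stand apart in the reactant. The reactant is a neutral four-membered ring of three carbons and one oxygen, a cyclic enol ether: O7 is joined to C1 and to C8, and C2 closes the ring between C1 and C8, with a double bond drawn from C1 to C2. C1 bears one hydrogen. C2 bears a methylene group, and the oxygen on that methylene carries an acetyl group, giving an acetate ester one carbon away from the ring. C8 bears two methyl groups and no hydrogen. As the ring opens, O7-C1 rises to a double bond and C2-C8 rises to a double bond, and C1-C2 drops to a single bond. The product is an open-chain aldehyde with C1 as its carbonyl carbon, and C8 now bears a carbon-carbon double bond in place of its link to oxygen.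

A card (the numbers of one class's reactions, counted together) of this reaction's class rests on 58 reactions that we have computed ourselves; each is, as drawn, a four-electron ring opening of a 2H-oxete; without exception they start from 2H-oxete, 3-methyl-2H-oxete, or a 2,2-dimethyl-2H-oxete with a group at position 3. The setting: electronic energy, ωB97M-V/def2-TZVP//B3LYP-D3(BJ)/def2-SVP, the gas phase; a barrier is measured from the minimum at the reactant end of the path. With 27.9 kcal/mol as their median, eight of ten of the card's barriers fall between 25.6 kcal/mol and 30.1 kcal/mol. As an estimate for a member left out, the median of the others has a mean absolute error of 1.4 kcal/mol; for 76% of the members it lies within two kcal/mol. The other members' median gives this reaction 28.0 kcal/mol. Computed for this reaction itself, the barrier is 25.8 kcal/mol. The range of eight in ten of the card's barriers has this one inside it. At 2.2 kcal/mol too high, the estimate's miss is larger than the card's mean error of 1.4 kcal/mol. At the saddle point, in eight of ten of the card's reactions O7-C8 measures between 2.06 Å and 2.12 Å; the card's estimate is 2.09 Å, the calculated length 2.13 Å.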